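How high is the barrier for the palladium step drawn here? The step is this one: `[Pd:4]([C@H:6]([CH2:1]c1cc2c(NC(=NS2(=O)=O)N[C@@H](C(C)(C)C)C)nc1)C(=O)OC)(<-[C:5]1N(C(C)C)C=CN1C(C)C)[Br:2]>>[PdH:4]<-1(<-[C:5]2N(C=CN2C(C)C)C(C)C)(<-[CH:1](=[CH:6]1C(OC)=O)c1cnc2NC(N[C@H](C)C(C)(C)C)=NS(=O)(=O)c2c1)[Br:2]`. What happens here is the loss of a beta hydrogen from a palladium alkyl to the metal. C6 carries a methyl ester, and C1 carries a pyridine ring fused to a cyclic sulfonyl guanidine. At the start Pd4 holds a diisopropyl imidazolylidene carbene and bromide. Behind both geometries and energies stands OrbMol v2 (a neural network potential). In the drawing Pd4-H1 forms while C1-H1 breaks; C1 joins Pd4 as part of the bound alkene. At the start H1 and C1 are held by Pd4 in an agostic contact, which the drawing leaves out.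

The forecaster saw the kind of step, the drawing and a short note on the start, and no number. It reasoned that the C1-H1 bond already leaned into the open site on Pd4, stretched and partly transferred, which left only a short slide of H1 onto the metal while C1 closed toward it. It therefore took the barrier to be far smaller than that of an open, unheld alkyl. It judged that the strong carbene donor opposite C6 weakened the Pd4-C6 bond and let that carbon slip into a side-on hold, while H1 would arrive opposite the weakly opposing bromide and the geometry would stay square planar with no ligand moving. It weighed the ester on C6, which helped the new alkene accept electron density from the metal, and the aromatic ring on C1, which conjugated with that alkene, against the crowding around the alkene and the loss of a full metal-carbon bond, and it settled on a step slightly uphill. With the two ends so close in energy, it placed the saddle point between central and late, with Pd4-H1 almost a finished hydride bond and C1-H1 well stretched.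

OrbMol v2 imitates ωB97M-V/def2-TZVPD; a small network trained at this level on similar steps corrected the electronic energies. At the start C6 stands across Pd4 from C5, at the end the former H1 from Br2, and no rearranged form was examined. Counting starts at the first minimum, with gas-phase electronic energy. The step passes over a 1.9 kcal/mol barrier. The path began from a single initial conformer. On the barrier the forecaster gave 4.5 kcal/mol, which is 2.6 kcal/mol too high. The end lies 2.3 kcal/mol below the start, and the guess for the end minus the start, 2.0 kcal/mol, lay 4.3 kcal/mol too high. In one direction, forward or back, the barrier lies near the method's error. Zero-point energy is left out of the electronic energies, and a hydrogen moves in this step.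

The geometry begins with the travelling hydrogen. Before the step C1-H1 is 1.23 Å, at the saddle point 1.66 Å, and the guess for C1-H1 in the transition state, 1.45 Å, turned out 0.21 Å too short. At the saddle point Pd4-H1 is 1.56 Å, after the step 1.54 Å, and on Pd4-H1 at the saddle the forecaster named 1.60 Å, which is 0.04 Å too long. The angle C1-H1-Pd4 goes from 87° in the transition structure to 68° after the step. The carbon frame moves with it. Pd4-C1 moves from 2.27 Å before the step to 2.22 Å at the saddle point. Pd4-C6 is 2.05 Å before the step, 2.13 Å at the saddle point and 2.23 Å after the step. At the transition state C6-C1 comes to 1.41 Å; it is 1.48 Å before the step and 1.37 Å after the step. The ligands on Pd4 take part as well. Pd4-C5 is 2.08 Å before the step, 2.04 Å at the saddle and 1.99 Å after the step. Pd4-Br2 moves from 2.43 Å through 2.48 Å at the saddle to 2.53 Å. The new alkene carries the ester on C6 and the fused ring system on C1. At the end the two groups on the bound alkene stand on opposite sides of the double bond. The account stops at this alkene hydride. The other steps of the cycle were not computed.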